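`C/[C:3](c1cccc(C(F)(F)F)c1)=[S+:5]\[O-:2].FC(F)(F)[C:6]#[CH:9]>>C[C@@:3]1(c2cccc(C(F)(F)F)c2)[S:5][O:2][CH:9]=[C:6]1C(F)(F)F`

`C/[C:3](C1CCCC1)=[S+:5]\[O-:2].FC(F)(F)[C:6]#[CH:9]>>C[C@:3]1(C2CCCC2)[S:5][O:2][CH:9]=[C:6]1C(F)(F)F`

The pair shown is made of two reactions of a single class: from left to right as drawn, a 1,3-dipolar cycloaddition of a sulfine (a thiocarbonyl oxide) to an alkyne each time.

Same in both reactions: the alkyne on the left-hand side, with a trifluoromethyl group on C6 and a hydrogen on C9, and the sulfine unit it meets, where C3 is double-bonded to S5, S5 is bonded to O2, and C3 carries a methyl group. S5 has a formal positive charge and O2 a formal negative one. The right-hand side is one molecule in each case, with a ring of five atoms: C3, S5, O2, C9, C6.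

Bonds, told once for both: two are new on the right, C3-C6 and O2-C9. C3-S5 drops to a single bond. The triple bond C6-C9 is a double bond on the right. The formal charges on S5 and O2 are gone.

Now the one change. The 3-(trifluoromethyl)phenyl member has a benzene ring on C3, and that ring carries a trifluoromethyl group at its meta position; no bond changes there. The cyclopentyl member has a cyclopentane ring on C3, joined through one ring carbon. Either group is bonded directly to C3 on both sides, so it sits on an atom whose bonds change. On the right, C3 is a ring atom between S5 and C6, and the group and the methyl group are its two substituents outside the ring.

The four reaction energies are electronic energies, computed at B3LYP-D3(BJ)/def2-SVP; reactants and products keep their gas-phase structures, and the solvent model is applied to these in a single-point calculation; a reaction energy is, for both members, the difference between the separate, relaxed molecules of the two sides, left-hand side subtracted from right-hand side; a difference of 1.0 kcal/mol or less is too close to call; above that, the lower reaction energy is the more negative or less positive one. In the gas phase the reaction energy of the 3-(trifluoromethyl)phenyl member is -65.4 kcal/mol and that of the cyclopentyl member -71.9 kcal/mol; the cyclopentyl member's reaction energy is the lower of the two, by 6.5 kcal/mol. Taken in a conductor-like polarizable continuum model of acetonitrile, the reaction energy is -61.6 kcal/mol in the 3-(trifluoromethyl)phenyl member's case and -66.8 kcal/mol in the cyclopentyl member's, so that the cyclopentyl member lies 5.2 kcal/mol lower. Run the cyclopentyl member's reaction forwards and the 3-(trifluoromethyl)phenyl member's backwards, on paper: the energy of that exchange is the cyclopentyl member's reaction energy less the 3-(trifluoromethyl)phenyl member's. As the medium changes, the 3-(trifluoromethyl)phenyl member's reaction energy shifts by +3.8 kcal/mol, the cyclopentyl member's by +5.1 kcal/mol; with its sign, the difference is -6.5 kcal/mol before and -5.2 kcal/mol after the change, 1.3 kcal/mol apart. For 566 pairs from 461 reactions of the class, one reaction energy shifts by 4.7 kcal/mol and a pair's difference by 0.5 kcal/mol (median sizes); in eight pairs out of ten the difference changes by 1.0 kcal/mol at most; for the 435 pairs that can be ranked in the gas phase, the ranking in the conductor-like model of acetonitrile is the same in 411, reversed in 1 and too close to call in 23; this pair is part of that count. For a pair of the class that was not counted, carry the difference in the gas phase over unchanged; eight times out of ten the difference in the conductor-like model of acetonitrile lies within 1.0 kcal/mol of that; the ranking is kept in 411 of 435 ranked pairs; for a single reaction energy the median shift is 4.7 kcal/mol, two times the difference's 0.5 kcal/mol or more; the counts compare one setting with the other and give no verdict on the continuum model. Carried over unchanged, this pair's difference would be off by 1.3 kcal/mol, outside the 1.0 kcal/mol allowed; and the cyclopentyl member keeps the lower reaction energy from the gas phase to the conductor-like model of acetonitrile.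

How often such an estimate holds was counted on some computed cases of the class; for further cases it may hold less often.

Oxidised sulfur needs a larger basis than def2-SVP. With the geometries unchanged, a better level, ωB97M-V/def2-TZVP, gives gas-phase reaction energies of -54.8 kcal/mol for the 3-(trifluoromethyl)phenyl member and -59.2 kcal/mol for the cyclopentyl member.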